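`[Pd+:3]([c:6]1cncc2c1cnc(c2)-c1c(ccc(c1F)NS(=O)(=O)CCC)F)(<-[OH:1][B-:2]1([c:5]2ccc(F)cc2)OCCO1)<-[P:4](C(C)(C)C)(C)C(C)(C)C`

A: On both sides of the step the fused heteroaryl stays on Pd3 through C6, its fluorinated aryl arm and propyl sulfonamide untouched, O1 stays between Pd3 and B2, and the ethylene glycol ring stays on B2. `[Pd+:3]([c:6]1cncc2c1cnc(c2)-c1c(ccc(c1F)NS(=O)(=O)CCC)F)(<-[OH:1][B-:2]1([c:5]2ccc(F)cc2)OCCO1)<-[P:4](C(C)(C)C)(C)C(C)(C)C>>[Pd:3](<-[P:4](C)(C(C)(C)C)C(C)(C)C)(<-[OH:1][B:2]1OCCO1)([c:5]1ccc(cc1)F)[c:6]1cncc2cc(ncc12)-c1c(ccc(c1F)NS(=O)(=O)CCC)F`

B: Pd3 carries di-tert-butylmethylphosphine through P4. At the start C5 is bound to B2 and already reaches the fourth site on Pd3. On the boron side, O1 joins the ring oxygens on B2, and the fluorophenyl group completes the set. Pd3-C5 forms and C5-B2 breaks.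

A: The step is an aryl transfer from boron to palladium (a transmetalation).

B: In the final drawing the fluorophenyl group sits on Pd3 along with the heteroaryl, and B2 holds just its ring oxygens and O1. The source of both geometries and energies is OrbMol v2 (a neural network potential).

A: A forecaster worked from the drawing alone.

The forecaster read the cationic palladium as weakly filled at its open site by the ipso carbon C5, held in a preorganised ring of Pd3, O1, B2 and C5, and thought the aryl group had only to slide from a loose contact to a true bond. The forecaster judged the anionic boron a good aryl donor and the cationic palladium a strong acceptor, and took the barrier to be modest, kept from vanishing by tension in the ring and by C5 lying opposite the phosphorus. The step looked clearly downhill to the forecaster, as a real palladium to carbon bond formed, the charge separation collapsed and boron became neutral, with oxygen donors all around it. Some of that gain, the forecaster reasoned, was lost with the new aryl opposite phosphorus and the neutral hydroxyborane held weakly through O1. At the transition state the forecaster pictured the ipso carbon bridging both centres, with the forming bond somewhat longer than its final value and the breaking bond well stretched, an early-to-middle saddle point.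

B: What did the calculation give for the climb?

A: Energies are gas-phase electronic energy, counted from the first minimum. The step has a 10.1 kcal/mol barrier. The path was followed from one initial conformer. The guess for the barrier, 9.0 kcal/mol, proved 1.1 kcal/mol too low.

B: And the far side of the profile?

A: The same profile holds a return barrier of 12.5 kcal/mol. The second minimum sits 2.4 kcal/mol below the first. On the end minus the start the forecaster said -13.0 kcal/mol, which is 10.6 kcal/mol too low.

B: What does the metal look like at the saddle point?

A: Around Pd3, C5 faces P4 and O1 faces C6 at the top of the barrier. In the starting form Pd3-C5 is 2.33 Å, at the top of the barrier 2.14 Å, in the final form 2.04 Å. For the forming bond at the transition state the forecast stood at 2.22 Å, 0.08 Å too long. C5-B2 moves from 1.64 Å in the starting form to 1.99 Å at the top of the barrier. On the breaking bond at the saddle point the forecaster said 1.88 Å, which is 0.11 Å too short.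

B: What happens on the oxygen edge of the ring?

A: B2-O1 passes from 1.56 Å in the starting form to 1.46 Å at the top of the barrier and to 1.39 Å in the final form. The total of the angles between the oxygens at B2 is 325° in the starting form, 342° at the top of the barrier and 360° in the final form. In the starting form Pd3-O1 is 2.12 Å, at the top of the barrier 2.17 Å. The angle Pd3-C5-B2 goes from 84° in the starting form to 75° at the top of the barrier.

B: The potential approximates ωB97M-V/def2-TZVPD.

A: All of this belongs to the single passage of the aryl group from B2 to Pd3. Just this one step of the cycle was computed.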